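Groups on the reacting atoms, read from `COC[C@@]1(C)C[C@@H:5]2[N:7]=[N:6][C@@:2]1(C)[N:9]=[N:1]2>>COC[C@@]1(C)C[CH:5]=[N:7][N:6]=[C:2]1C.[N:1]#[N:9]`: C2 carries a methyl group and is bonded to a quaternary ring carbon that holds a second methyl group and a methoxymethyl group. C5 carries one hydrogen and is bonded to a ring methylene, and that methylene is bonded to the quaternary carbon. The reactant is one molecule with three links between C2 and C5. One link is N6 and N7, doubly bonded to each other, with N6 on C2 and N7 on C5. Another is N9 and N1, doubly bonded to each other, with N9 on C2 and N1 on C5. The third is the quaternary carbon and the methylene. Two bonds break, C2-N9 and N1-C5, and N9 and N1 leave as dinitrogen, with N9-N1 rising to a triple bond. In the remaining link of nitrogens, C2-N6 rises to a double bond, C5-N7 rises to a double bond, and N7-N6 drops to a single bond. The other product is a molecule with one six-membered ring, two of its ring atoms nitrogen.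

Of this reaction's class 30 reactions are computed by us and summarised on a card (the numbers of one class's reactions, counted together); each is, as drawn, a retro-Diels-Alder loss of dinitrogen from the bridged adduct of an azine and an alkene or allene; all of them start from the adduct of 3-methyl-1,2,4,5-tetrazine, pyridazine or a 1,2,4-triazine, and a monosubstituted alkene, an (E)-1,2-disubstituted alkene, a 1,1-disubstituted alkene or a cyclopropene; each holds 13 to 15 non-hydrogen atoms in all. The setting: electronic energy, ωB97M-V/def2-TZVP//B3LYP-D3(BJ)/def2-SVP, the gas phase; a barrier is measured from the minimum at the reactant end of the path. Eight of ten barriers of the card lie between 9.3 kcal/mol and 12.6 kcal/mol; the median is 10.2 kcal/mol. The card's test on itself: each member is left out in turn and given the median of the others; the mean absolute error is 1.1 kcal/mol, and 83% of the estimates lie within two kcal/mol. Made without this reaction, the estimate is 10.2 kcal/mol. The calculation on this reaction itself puts the barrier at 12.8 kcal/mol. Of the card's barriers eight in ten fill a range, and this one lies over its upper end. The estimate stands 2.6 kcal/mol too low, which is larger than the 1.1 kcal/mol that the card errs by on the mean. Of the two breaking bonds the card counts, in each reaction, the shorter and the longer; at the saddle point, eight of ten of the card's reactions show the shorter breaking bond (N1-C5 here) at 1.77 Å to 1.81 Å; estimate 1.80 Å, calculation 1.80 Å; eight of ten of the card's reactions show the longer breaking bond (C2-N9 here) at 1.83 Å to 1.88 Å; estimate 1.84 Å, calculation 1.84 Å.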